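A: Start from the drawing, `c1n[nH:9][cH:6][c:5]1[OH:3]`. It is a five-membered ring with two adjacent nitrogens. The hydroxyl oxygen O3 sits on C5. The neighbouring ring carbon C6 carries a hydrogen and is bonded to N9, the nitrogen that bears a hydrogen.

B: And the product?

A: `C1=[C+:5][C@H:6]([OH:3])[NH:9][N-]1`. O3 now sits on C6, which has four single bonds. C5 is drawn with a positive charge, and the nitrogen next to N9 with a negative one. O3-C6 forms and O3-C5 breaks. The three reacting atoms O3, C5 and C6 make a three-membered ring at the transition state.

B: What would one expect from that alone?

A: The forecaster reasoned that the charge-separated product should sit high above the ring it comes from. It therefore expected a transition state that resembles the product, a late one.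

B: And the sequence of the two oxygen bonds?

A: The forecaster argued that the oxygen would have to stretch away from C5 to come within reach of C6. It also thought that the ring would give no push toward C6, so it expected the breaking to run ahead of the forming. It pictured the oxygen bridging the two carbons, with no intermediate expected along the way.

B: And the height?

A: The forecaster expected a very costly step, since it thought that the ring would give up its cyclic conjugation, that a cationic carbon would arise, and that moving an oxygen between two carbons should be costly in itself.

B: Then follow the path. Conventions, please.

A: Throughout, energies are given in electronic energy at B3LYP-D3(BJ)/def2-SVP in the gas phase, unless something else is named, and a barrier is counted from the minimum at the reactant end of the path. Also, bond orders are Wiberg bond orders in the IAO basis.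

B: Where does the oxygen stand at the start of the stretch?

A: The calculation shows that 1% into the stretch of the path in which the bonds change, the electronic energy at B3LYP-D3(BJ)/def2-SVP in the gas phase stands at 67.4 kcal/mol above the minimum at the reactant end of the path; O3-C6 is 2.14 Å long (bond order 0.06), O3-C5 is 1.48 Å long (0.94).

B: Now look at the top, where the oxygen bridges the two carbons. How high is it?

A: The calculation gives a 102.9 kcal/mol barrier in electronic energy above the minimum at the reactant end of the path at B3LYP-D3(BJ)/def2-SVP in the gas phase. On the same geometry it gives a 96.8 kcal/mol barrier in electronic energy above the minimum at the reactant end of the path at ωB97M-V/def2-TZVP//B3LYP-D3(BJ)/def2-SVP in the gas phase.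

B: So, for the guessed height?

A: Plainly, the blind forecast of 72.0 kcal/mol for the barrier in electronic energy above the minimum at the reactant end of the path at B3LYP-D3(BJ)/def2-SVP in the gas phase came out 30.9 kcal/mol too low.

B: Where on the path does that top lie?

A: According to the calculation, the transition state lies at 50% of the stretch of the path in which the bonds change. On the position, the blind forecast that the transition state would be late does not hold: judged by how far the bond changes have come, the transition state is central.

B: What of the two oxygen bonds, each taken by itself?

A: In the calculation, O3-C6 is half changed at 45% of the stretch of the path in which the bonds change, and O3-C5 is half changed at 54% of that stretch. On the sequence, the blind forecast that O3-C5 would change before O3-C6 along the path has the numbers leaning against it: they put O3-C6 ahead, though not by enough on every measure for a firm call.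

B: Is there any stop on the way?

A: On the shape of the path, the forecast that the path would run in one stage holds: the path runs in one stage.

B: Then go to the product end and look at the same two distances from O3.

A: There the calculation shows that 98% into the stretch of the path in which the bonds change, the electronic energy at B3LYP-D3(BJ)/def2-SVP in the gas phase stands at 92.5 kcal/mol above the minimum at the reactant end of the path; O3-C6 is 1.42 Å long (bond order 0.96), O3-C5 is 2.24 Å long (0.11).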